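As drawn, the open reactant `[H]/N=[C:3](\[N:9]=[CH2:7])[N:2](C)N` is built around the carbon C3. That carbon carries three nitrogen atoms: an imino nitrogen with one hydrogen, the nitrogen N9, and the nitrogen N2. N9 is doubly bonded to the methylene carbon C7, which bears nothing but its two hydrogens. N2 carries a methyl group and an amino group besides its link to C3. In the product `[H]/N=[C:3]1\[N-:9][CH2:7][N@@+:2]1(C)N` the bond N2-C7 forms, so a ring of four atoms closes through N2, C3, N9 and C7. In the same drawing N2 has four substituents and a formal positive charge, N9 has a formal negative charge, and C7-N9 drops to a single bond.

What would one expect from these structures alone? The forecaster reasoned that closing so small a ring would force a cramped angle of attack at C7, and that the cost of the ring would build along the whole path. It reasoned further that a product with separated charges would find nothing in the gas phase to stabilise it and should therefore lie high above the open form. The forecaster concluded that both effects would push the transition state toward the product side. The forecaster argued that bond formation at C7 and the build-up of charge at N2 and N9 would all be driven by one approach coordinate, so that no intermediate plateau should appear. For the height of the barrier, the forecaster thought that the small ring, the unassisted charge separation and a loaded nitrogen of only moderate nucleophilicity should each add to the cost.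

Two conventions are needed for following the path. For the energies, unless something else is named, an energy here is an electronic energy at B3LYP-D3(BJ)/def2-SVP in the gas phase, and a barrier is counted from the minimum at the reactant end of the path. For the bonds, by bond order is meant the Wiberg bond order in the IAO basis.

The thing to watch in the molecule is the contact between N2 and C7, the only bond that is new in the drawing. The calculation gives that at 50% of the stretch of the path in which the bonds change the electronic energy at B3LYP-D3(BJ)/def2-SVP in the gas phase is 41.6 kcal/mol above the minimum at the reactant end of the path, with N2-C7 at 2.02 Å (bond order 0.40). Where, then, does the top of the profile lie? In the calculation the transition state lies at 62% of the stretch of the path in which the bonds change. On the position of the saddle point: the blind forecast that the transition state would be late does not hold: judged by how far the bond changes have come, the transition state is central.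

Beyond the top, the same contact remains the quantity to look at, now on the side of the closed ring. There the calculation gives that at 75% of the stretch of the path in which the bonds change the electronic energy at B3LYP-D3(BJ)/def2-SVP in the gas phase is 41.6 kcal/mol above the minimum at the reactant end of the path, with N2-C7 at 1.81 Å (bond order 0.67). On the shape of the path: the blind forecast that the path would run in one stage holds: the path has a single stage.

What remains is the height of the climb. The path's own level yields a barrier in electronic energy above the minimum at the reactant end of the path at B3LYP-D3(BJ)/def2-SVP in the gas phase that comes to 42.9 kcal/mol. A single-point energy on the same geometries yields a barrier in electronic energy above the minimum at the reactant end of the path at ωB97M-V/def2-TZVP//B3LYP-D3(BJ)/def2-SVP in the gas phase that comes to 42.1 kcal/mol. On the barrier height: the blind forecast of 35.0 kcal/mol for the barrier in electronic energy above the minimum at the reactant end of the path at B3LYP-D3(BJ)/def2-SVP in the gas phase lies 7.9 kcal/mol under the calculated value.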